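I start with what changes. `[Pd+:3]<-1(<-[P:2](C)(CCC[P:1]1(C)C)C)[CH2:5][CH2:4]c1cnc2c(c(c(O)nc2c1)-c1cc([N+]([O-])=O)ccc1)O>>[PdH+:3]<-1<-2(<-[CH2:5]=[CH:4]2c2cnc3c(c(-c4cccc(c4)[N+](=O)[O-])c(O)nc3c2)O)<-[P:2](CCC[P:1]1(C)C)(C)C` As drawn, Pd3-H4 forms, and C4-H4 breaks; C4 joins Pd3 as part of the bound alkene. The drawing shows a beta-hydride elimination at cationic palladium. Arrows mark atoms through which ligands lend electrons to the metal, and arrows from neighbouring carbons stand for one side-on hold. The source of energies and coordinates is OrbMol v2, a neural network potential. What sits on Pd3? At the start Pd3 bears bis(dimethylphosphino)propane. Its chelate ring runs through P1 and P2, and each of them carries methyl groups. The other ligand is a chain, with C5 on the metal and C4 next to it. At the start H4 and C4 are held by Pd3 in an agostic contact that is not drawn. On C4 I see a fused pair of rings, each holding a nitrogen. Hydroxyl groups flank the ring carbon that bears a phenyl ring with a nitro group.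

The forecaster had the structures, the kind of step and a remark on the starting form, and no number. The forecaster reasoned that the vacant site was already filled by the held C4-H4 bond, so the costly work of rotating the chain and bringing the hydrogen to the metal had been paid, and only a short slide of H4 from C4 to Pd3 remained within a tight core. The positive charge made Pd3 strongly electrophilic, the forecaster thought, so C4-H4 had to be stretched and weakened from the outset. The forecaster mistook the fused ring on C4, an electron-poor pyridine-type ring, for an electron-rich one, so it seemed able to carry developing positive charge as well as to conjugate with the forming double bond, which pointed to a lower and earlier saddle, while the nitro-bearing ring and the hydroxyl groups looked unlikely to matter much. The electron-rich phosphines supported the metal, their chelate left room in the plane for hydride and alkene, and P1, opposite C5, seemed to keep Pd3-C5 soft as it turned into an alkene contact. From all this the forecaster settled on a very small barrier, with Pd3-H4 already near a true hydride at the saddle and C4-H4 largely broken.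

Now I open the calculation. OrbMol v2 aims to copy ωB97M-V/def2-TZVPD; a small network taught at this level on similar steps corrected its electronic energies. The whole is a cation with one charge, taken without a counterion. Energies are gas-phase electronic energy, measured from the starting form. I read off a barrier of 4.2 kcal/mol. The barrier comes from a single starting conformer. The guess for the barrier, 4.0 kcal/mol, lay 0.2 kcal/mol too low. The end minus the start is 0.7 kcal/mol, too little to call one the lower. Zero-point energy is left out of the electronic energies, while a hydrogen moves in this step.

I follow the hydrogen next. C4-H4 is 1.19 Å in the starting form and 1.69 Å at the top of the barrier. The guess of 1.50 Å for C4-H4 at the saddle turned out 0.19 Å too short. Pd3-H4 is 1.60 Å at the top of the barrier and 1.56 Å in the final form. For Pd3-H4 in the transition structure the guess, 1.60 Å, equals what was computed. Then I look at the carbons on the metal. In the starting form Pd3-C4 is 2.33 Å, at the top of the barrier 2.28 Å. Pd3-C5 moves from 2.03 Å in the starting form to 2.14 Å at the top of the barrier and to 2.36 Å in the final form. At the top of the barrier C5-C4 stands at 1.41 Å; it is 1.50 Å in the starting form and 1.36 Å in the final form. I finish with the phosphorus atoms. In the starting form Pd3-P2 is 2.25 Å, at the top of the barrier 2.32 Å, in the final form 2.38 Å. Pd3-P1 moves from 2.35 Å through 2.29 Å at the top of the barrier to 2.25 Å. On Pd3, C5 lies opposite P1 at the start and the former H4 opposite P2 at the end, and no rearranged form was calculated. This is a single step of the cycle, from a complex treated as already formed.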